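`Cl[c:7]1o[cH:8][cH:1][cH:5]1.C/[CH:2]=[CH:6]\C#N`

Look at one position, C7, and at the four groups tried there: chloro, methoxy, bromo and methylthio. The rest of the reaction stays the same from member to member. Take the chloro member as your drawing: `Cl[c:7]1o[cH:8][cH:1][cH:5]1.C/[CH:2]=[CH:6]\C#N>>C[C@@H:2]1[C@@:7]2(Cl)O[C@H:8]([CH:1]=[CH:5]2)[C@@H:6]1C#N`. The five-membered ring `Clc1ccco1` meets its reaction partner `C/[CH:2]=[CH:6]\C#N`, which carries a methyl group on C2 and a cyano group on C6.

Which bonds change? Two new bonds form, C7-C2 and C8-C6. At the transition state the reacting atoms form a ring of six atoms: C7, C2, C6, C8, C1 and C5. In the same step C5-C1 rises to a double bond. Each of C7-C5, C1-C8 and C2-C6 drops to a single bond. The ring oxygen stays joined to C7 and to C8, and in the product it forms a bridge between them.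

What differs between the members? You can read that straight off the drawings. The varied group sits directly on C7, and C7 is itself one end of the new bond C7-C2. The groups fall into two pairs. In the chloro and bromo members, a halogen atom is attached to C7. In the methoxy and methylthio members, an oxygen or a sulfur atom is attached to C7, and that atom carries a methyl group. C8, the other ring carbon next to the oxygen, bears a hydrogen in every member.

You now have two open questions. How high is the barrier in each member? And which other quantity changes from member to member along with it?

Let me fix the terms for the energies: the level is ωB97M-V/def2-TZVP//B3LYP-D3(BJ)/def2-SVP in the gas phase and the energies are given in electronic energy, unless something else is named; a barrier is counted from the separated molecules. Start with the chloro and methoxy members, where the barrier in electronic energy above the separated molecules at ωB97M-V/def2-TZVP//B3LYP-D3(BJ)/def2-SVP in the gas phase for the chloro member, 19.8 kcal/mol, and that for the methoxy member, 20.4 kcal/mol, are about the same. Now turn to the remaining two, where the barrier in electronic energy above the separated molecules at ωB97M-V/def2-TZVP//B3LYP-D3(BJ)/def2-SVP in the gas phase for the methylthio member, 20.8 kcal/mol, is higher than that for the bromo member, 19.7 kcal/mol. Across the four members, the calculation finds a range of 1.1 kcal/mol between the lowest and the highest value of the barrier in electronic energy above the separated molecules at ωB97M-V/def2-TZVP//B3LYP-D3(BJ)/def2-SVP in the gas phase in the series.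

Does the reaction energy change along with the barrier? You meet the members in rising order of the reaction energy in electronic energy between the separate, relaxed molecules of the two sides at ωB97M-V/def2-TZVP//B3LYP-D3(BJ)/def2-SVP in the gas phase: the methoxy member, -16.3 kcal/mol, and the bromo member, -15.6 kcal/mol, and the chloro member, -15.6 kcal/mol, about the same; the methylthio member, -13.5 kcal/mol.

Next, the geometry. How long is the new bond C8-C6 at the saddle point? The computed structures stand in rising order of the length of C8-C6 at the transition state: the methylthio member, 2.18 Å, and the methoxy member, 2.19 Å, about the same; the bromo member, 2.23 Å, and the chloro member, 2.24 Å, about the same. And what about C7-C2, the bond at the carbon that carries the group? The pair with a halogen on C7 shows C7-C2 at 2.02 Å at the transition state of the chloro member and C7-C2 at 2.02 Å at the transition state of the bromo member. The pair with oxygen or sulfur on C7 shows C7-C2 at 2.05 Å at the transition state of the methoxy member and C7-C2 at 2.04 Å at the transition state of the methylthio member.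

How far has each new bond come? You need one definition here: charges are IAO charges and bond orders are Wiberg bond orders in the IAO basis, at B3LYP-D3(BJ)/def2-SVP. Take one member from each pair. C7-C2 stands at 51% of its change in bond order at the transition state of the chloro member, and C8-C6 stands at 39% of its change in bond order. C7-C2 stands at 52% of its change in bond order at the transition state of the methylthio member, and C8-C6 stands at 42% of its change in bond order. As for the place of the saddle point along the path, the transition state is central in all four members.

Finally, the charges. C7 is where the group sits, and C2 is the atom that bonds to it. What charge does C7 carry at the saddle point? In rising order of the charge on C7 at the transition state: the methylthio member, 0.06 e; the bromo member, 0.11 e; the chloro member, 0.16 e; the methoxy member, 0.37 e. And its new neighbour C2? In rising order of the charge on C2 at the transition state: the methoxy member, -0.13 e; the bromo member, -0.10 e, and the chloro member, -0.10 e, and the methylthio member, -0.10 e, about the same.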